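The forecaster thought at once of a four-centre addition, with a sigma bond laid across a carbon-carbon double bond. I want to retrace that reasoning before I look at anything else.

I put the structures down. One reactant is `C[C:4](C)=[CH2:1]`, the other is `C=[CH:3][NH2:6]`. The product is a single molecule, `C=[CH:3][CH2:1][C:4](C)(C)[NH2:6]`. I read off the changes. C1-C3 forms. C4-N6 forms. N6-C3 breaks. C4-C1, drawn double in the reactant, drops to a single bond. The four reacting atoms make a ring of four at the transition state. C4 carries two methyl groups. C3 is part of a vinyl group on both sides of the arrow. That much is drawing and counting.

Now the reasoning toward a barrier. The forecaster reasoned that a four-atom cycle this tight could not line up its orbitals well for one joint event, so the barrier should be large. It thought the substituents would soften the cost. The forecaster pictured positive charge gathering on the carbon with the two methyl groups, and it pictured nitrogen taking negative charge as its old bond loosened. The forecaster argued that such polarisation would bring the barrier down somewhat. It thought the vinyl group would also help the new carbon-carbon bond while the carbon-nitrogen bond was partly broken. From that balance it guessed a barrier.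

Next the look of the transition state. The forecaster expected the reaction to release a moderate amount of energy. The forecaster judged that this release, set against the heavy reshuffling of bonds, should give a central transition state. It expected the forming carbon-carbon bond to be still long there, and it expected the breaking carbon-nitrogen bond to be clearly stretched. So there are four commitments: a barrier, a position, two lengths. I fix those in mind and turn to the calculation.

Bond orders (Wiberg, IAO basis) and IAO charges are ours, at B3LYP-D3(BJ)/def2-SVP on the geometries of the RGD1 data set. The saddle point and the energies are that set's own: electronic energies at B3LYP-D3/TZVP in the gas phase, each side as the set optimised it, each molecule on its own. The set assigned the saddle point to this reaction with a trained classifier, and it reports no path followed from it at a DFT level.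

I take the geometry of the four-membered ring as my opening question. The saddle point shows C1-C3 at 1.69 Å and C4-N6 at 1.92 Å and N6-C3 at 1.52 Å at the transition state. I set the two bonds to nitrogen side by side: N6-C3 at the transition state, 1.52 Å, is shorter than C4-N6, 1.92 Å.

What do the bond orders say about the same ring? For the two new bonds, the bond order of C1-C3 at the transition state, 0.76, is larger than that of C4-N6, 0.49. The old bond to nitrogen keeps a bond order of 0.88 for N6-C3 at the transition state, and the former double bond shows a bond order of 1.10 for C4-C1.

How far has each bond come? On the new carbon-carbon bond: C1-C3 stands at 74% of its change in bond order. On the new bond to nitrogen: C4-N6 stands at 49% of its change in bond order. On the breaking bond: N6-C3 stands at 24% of its change in bond order. Over the whole set, the three forming and breaking bonds have made 49% of their change in bond order on average. The calculation also gives a synchronicity of 0.75 at the transition state.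

I check where the charge sits. The calculation puts 0.14 e on C4 at the transition state and -0.38 e on N6. The other two ring atoms carry -0.33 e on C1 and 0.02 e on C3.

Now the energies. The calculation gives a barrier of 62.0 kcal/mol above the separate reactants. For the whole step it gives a reaction energy of -15.9 kcal/mol. The way back has a reverse barrier of 77.9 kcal/mol above the product.

I go through the four commitments one at a time. On the position of the saddle point: the blind forecast that the transition state would be central holds: this is a central transition state. On the new carbon-carbon bond: the blind forecast of 2.15 Å for C1-C3 at the transition state came out 0.46 Å too long. On the old carbon-nitrogen bond: the forecast of 2.00 Å for N6-C3 came out 0.48 Å too long. On the height: the blind forecast of 55.0 kcal/mol for the barrier came out 7.0 kcal/mol too low.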